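Bonds to make and break, labels as drawn in `CN(C)/[CH:3]=[CH:7]/[CH:9]=[CH2:4].C/[CH:8]=[CH:5]/C#N>>CN(C)[C@@H:3]1[CH:7]=[CH:9][CH2:4][C@@H:5](C#N)[C@@H:8]1C`. As drawn, from left to right, this step is a Diels-Alder reaction. C4-C5 forms, and C3-C8 forms; these are the two new sigma bonds on the product side. On the breaking side there are pi bonds: C7-C3 drops to a single bond, C4-C9 drops to a single bond, and C5-C8 drops to a single bond. C9-C7 rises to a double bond, the one double bond of the product. The left-hand molecule is an open-chain diene with four carbons in a row, C3, C7, C9 and C4; the dimethylamino group sits on C3, and C4 is the bare methylene end. Its partner is a nitrile built on a two-carbon alkene: C8 carries the methyl group and C5 carries the cyano group. The product is a single molecule with a ring of six carbons, running C3, C7, C9, C4, C5, C8. In that ring C4 is a methylene, while C3, C5 and C8 each keep one hydrogen and are drawn as defined stereocentres. By reaction energy is meant the difference between the separate, relaxed molecules of the two sides; the geometries come from B3LYP-D3(BJ)/def2-SVP and stay the same at both levels; the comparison is of electronic energies in the gas phase. At M06-2X/def2-TZVP this step's reaction energy is -31.9 kcal/mol; at ωB97M-V/def2-TZVP it is -35.1 kcal/mol, a shift of -3.2 kcal/mol. In this class, with 4,069 steps counted, the median shift is -2.7 kcal/mol and eight of ten fall between -4.1 kcal/mol and -1.8 kcal/mol; among those counted, this step lies inside that span. As to a further step of the class, the class's rule gives that step's reaction energy at ωB97M-V/def2-TZVP as the one at M06-2X/def2-TZVP less 2.7 kcal/mol, with a margin of 1.4 kcal/mol, as far as that span reaches from the median; that margin is on the change of level alone. For this step the rule yields -31.9 kcal/mol less 2.7 kcal/mol, that is -34.6 kcal/mol; the value computed at ωB97M-V/def2-TZVP is -35.1 kcal/mol, 0.5 kcal/mol away, inside the margin.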